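`[Rh+2:5]<-1<-2<-3<-4(<-[cH]5[cH]1[cH-]4[cH]3[cH]52)(<-[n:4]1c(nc2c(COC2(C)C)c1[NH:2]c1c2c([nH]n1)CCCC2)-c1cn[nH][cH:7]1)[O:3]C(C)=[O:6]`

Both sides of the step keep one frame: a pyrimidine held on the metal through N4, a fused oxygen ring with two methyl groups on one carbon, a nitrogen carrying H2 and a pyrazole fused to a cyclohexane ring, and a second pyrazole on the carbon beside N4. We put the step on the board.

`[Rh+2:5]<-1<-2<-3<-4(<-[cH]5[cH]1[cH-]4[cH]3[cH]52)(<-[n:4]1c(nc2c(COC2(C)C)c1[NH:2]c1c2c([nH]n1)CCCC2)-c1cn[nH][cH:7]1)[O:3]C(C)=[O:6]>>[Rh+2:5]<-1<-2<-3<-4<-5([c:7]6[nH]ncc6-c6[n:4]1c([NH:2]c1c7c(CCCC7)[nH]n1)c1c(n6)C(C)(OC1)C)(<-[O:3]=C([OH:6])C)<-[cH]1[cH-]2[cH]3[cH]4[cH]15`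

At the start Rh5 bears cyclopentadienyl and acetate. In kind, the step is a metalation of an aromatic carbon by rhodium, with the proton passed to a bound carboxylate. In the drawing Rh5-C7 and H7-O6 form while C7-H7 breaks. The energies and geometries were obtained with OrbMol v2 (a neural network potential).

We label the players. O3 is the acetate oxygen the drawing keeps on the metal, and O6 is the acetate oxygen it leaves off. C7 sits on the second pyrazole, beside the carbon that joins this ring to the pyrimidine. In the final drawing a new ring runs through Rh5, C7, those two joining carbons and N4, and the acetate has become acetic acid, held through O3.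

The drawing leaves questions open. How near is C7 to the metal before anything moves? Where is H7 at the top of the barrier? Does H2 stay in touch with O3 along the way? And what does the whole step cost?

We take the carbon first. At the start C7 touches Rh5, a contact that is not drawn. Rh5-C7 runs from 2.48 Å in the starting form to 2.19 Å at the top of the barrier and to 2.01 Å in the final form.

Now we follow the travelling hydrogen. In the starting form C7-H7 is 1.08 Å, at the top of the barrier 1.30 Å. H7-O6 passes from 1.34 Å at the top of the barrier to 0.98 Å in the final form. The angle C7-H7-O6 is 172° at the top of the barrier.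

Next we look around the metal. In the starting form Rh5-O3 is 2.04 Å, at the top of the barrier 2.07 Å, in the final form 2.14 Å. The angle O3-Rh5-C7 measures 98° at the top of the barrier. The angle N4-Rh5-C7 moves from 77° at the top of the barrier to 78° in the final form.

Then we turn to the amine hydrogen on the board. In the starting form H2···O3 is 2.1 Å, at the top of the barrier 2.0 Å, in the final form 2.5 Å.

Now the energies. OrbMol v2 was fitted to ωB97M-V/def2-TZVPD, and a small network trained at this level on similar steps corrected the electronic energies. The system bears one positive charge, and the counterion was left out. Gas-phase electronic energy is meant, counted from the starting minimum. We read off a barrier that comes to 7.4 kcal/mol. The barrier rests on one starting conformer. The step ends 10.4 kcal/mol below its start. The same profile gives an activation barrier of 17.8 kcal/mol for the way back. The barrier starts from the form with one free carboxylate arm, not from the chelate. Zero-point energy is left out of the electronic energies, and a hydrogen moves in this step. This is one step of the cycle, from a complex taken as already formed.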